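Start with what the drawings alone allow. The azide `Fc1ccc([N:3]=[N+:2]=[N-:5])cc1` carries its three nitrogens in a row. N3 is bonded to the fluorophenyl ring, N2 sits in the middle with the formal positive charge, and N5 is the free end with the formal negative charge. The alkene partner `C/[CH:8]=[CH:6]/C=O` has a methyl group on C8 and the aldehyde group on C6. In the product `C[C@@H:8]1[N:5]=[N:2][N:3](c2ccc(F)cc2)[C@H:6]1C=O` these five atoms make up a ring, with the aryl group still on N3, the aldehyde group still on C6 and the methyl group still on C8.

Which bonds have to change? N3-C6 forms and N5-C8 forms. C6-C8 and N2-N3 each drop to a single bond. The reacting atoms form a ring of five atoms at the transition state, and there the aldehyde's carbonyl group is s-trans to the reacting C6-C8 double bond.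

That leaves open everything a drawing is silent on. How do the atoms stand at the start of the stretch in which the bonds change, and what is the energy there? Where on that stretch does the transition state lie? How high is the barrier? Does the path hold an intermediate?

Two conventions have to be fixed, or the numbers mean nothing. For the energies, barriers are counted from the complex of the two partners; unless something else is named they are given in electronic energy, in the gas phase, at B3LYP-D3(BJ)/def2-SVP. For the bonding, the bond orders are of Wiberg's kind, in the IAO basis and the charges are IAO charges.

Now to the reactant end, where the things to look at are the two gaps between nitrogen and carbon. In the calculation, at 1% of the stretch of the path in which the bonds change the electronic energy at B3LYP-D3(BJ)/def2-SVP in the gas phase is 9.3 kcal/mol above the complex of the two partners, with N3-C6 at 2.55 Å (bond order 0.04), N5-C8 at 2.57 Å (0.06).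

The next thing a sceptic wants to know is where the top is. The computed path answers that the transition state comes at 46% of the stretch of the path in which the bonds change. By the measure of the bonds themselves, judged by how far the bond changes have come, the transition state is early.

Close to that place the same two contacts deserve a second look, each with its length and bond order. Along the computed path, at 49% of the stretch of the path in which the bonds change the electronic energy at B3LYP-D3(BJ)/def2-SVP in the gas phase is 20.2 kcal/mol above the complex of the two partners, with N3-C6 at 2.14 Å (bond order 0.34), N5-C8 at 1.95 Å (0.50).

How far along does each new bond reach the midpoint of its own change? For the bond to the aryl-bearing nitrogen, N3-C6 reaches half of its change at 62% of the stretch of the path in which the bonds change. For the bond to the terminal nitrogen, N5-C8 reaches half of its change at 49% of that stretch.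

Is there a resting place anywhere between the two ends? On this, the path has a single stage.

What remains is the height of the climb, and whether it depends on the method that is asked. The path's own level yields a barrier in electronic energy above the complex of the two partners at B3LYP-D3(BJ)/def2-SVP in the gas phase that comes to 20.3 kcal/mol. A single-point energy on the same geometries yields a barrier in electronic energy above the complex of the two partners at ωB97M-V/def2-TZVP//B3LYP-D3(BJ)/def2-SVP in the gas phase that comes to 24.7 kcal/mol.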